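Which bonds have to be made and broken in `COC(=O)C[N+:5](=[CH2:4])[O-:1].N#CC[C:8]#[CH:3]>>COC(=O)C[N:5]1[CH2:4][C:8](CC#N)=[CH:3][O:1]1`, and what stands at the atoms that carry them? The step drawn here, read from left to right, is a 1,3-dipolar cycloaddition of a nitrone to an alkyne. C4-C8 and O1-C3 are the two new bonds, and no bond breaks outright. C4-N5 drops to a single bond. C8-C3, a triple bond in the alkyne, is a double bond in the product. In the nitrone `[CH2:4]=[N+:5]([O-:1])CC(=O)OC`, N5 bears the formal positive charge and O1 the formal negative one, and N5 is double-bonded to C4, a methylene end with two hydrogens. N5 also bears a methylene group that links it to the methyl ester group. The alkyne `[CH:3]#[C:8]CC#N` is terminal: C3 bears one hydrogen, and C8 bears a methylene group that ends in the cyano group. The product `COC(=O)C[N:5]1[CH2:4][C:8](CC#N)=[CH:3][O:1]1` is a single neutral molecule with a five-membered ring, whose atoms run O1, N5, C4, C8, C3. The hydrogen-bearing alkyne carbon C3 is the one bonded to O1, and the substituted alkyne carbon C8 is the one bonded to C4. The ester side chain stands on N5 and the cyano side chain on C8.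
The geometries come from B3LYP-D3(BJ)/def2-SVP and stay the same at both levels; all energies are electronic energies in the gas phase; by reaction energy is meant the difference between the separate, relaxed molecules of the two sides. From M06-2X/def2-TZVP to ωB97M-V/def2-TZVP this step's reaction energy goes from -54.8 kcal/mol to -56.7 kcal/mol; that is a shift of -1.9 kcal/mol. Over 416 counted steps of this class, shifts run from -3.7 kcal/mol to -1.9 kcal/mol in eight cases of ten, with a median of -2.8 kcal/mol; among those counted, this step lies at the upper end of that span. For a further step in this class, the reaction energy at ωB97M-V/def2-TZVP is estimated as the one at M06-2X/def2-TZVP less 2.8 kcal/mol; 0.9 kcal/mol is the margin, as far as that span reaches from the median; it is the shift's spread that the margin measures: how near either level comes to the true value is another matter. Applied to this step, the rule turns -54.8 kcal/mol into -57.6 kcal/mol (less 2.8 kcal/mol), against -56.7 kcal/mol at ωB97M-V/def2-TZVP, a gap of 0.9 kcal/mol, inside the margin.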